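`Br[C:6]#[N+:2][O-:3].CC(C)(C)C(=O)[CH:9]=[CH2:5]`

I start with the bonds. C6-C5 forms. O3-C9 forms. Those are the two new bonds, and they join `Br[C:6]#[N+:2][O-:3]` to `CC(C)(C)C(=O)[CH:9]=[CH2:5]`.

I read the first partner. C6 carries the bromine and is triply bonded to N2. N2 has a formal positive charge, and O3 on it has a formal negative charge. I read the second partner. C5 is the methylene end of the alkene. C9 is the alkene carbon next to the ketone, and the ketone carries a tert-butyl group.

Now the product, `CC(C)(C)C(=O)[C@@H:9]1[O:3][N:2]=[C:6](Br)[CH2:5]1`. C6 is bonded to C5, and O3 is bonded to C9, so a ring closes. I walk round it: C9, O3, N2, C6, C5. Five atoms. C6-N2 drops to a double bond. C5-C9 drops to a single bond. The bromine stays on C6, and the ketone stays on C9.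

The reacting atoms at the transition state form a ring of five atoms as well, and the enone there is s-cis.

What is open? Where on the path does the transition state lie? How high is it? Do the two new bonds change together or one after the other? I answer nothing yet. I walk the path.

I fix the conventions before any number. On words: by bond order is meant the Wiberg bond order in the IAO basis, by charge the IAO charge. On energies: what follows is electronic energy at B3LYP-D3(BJ)/def2-SVP in the gas phase wherever nothing else is named, with each barrier counted from the complex of the two partners.

I go to the top of the path. What I look at there is the two gaps, carbon to carbon and oxygen to carbon, and how much bonding spans each. In the calculation, at 26% of the stretch of the path in which the bonds change the electronic energy at B3LYP-D3(BJ)/def2-SVP in the gas phase is 8.9 kcal/mol above the complex of the two partners, with C6-C5 at 2.24 Å (bond order 0.26), O3-C9 at 2.50 Å (0.15). As for its place, the transition state lies at 26% of the stretch of the path in which the bonds change.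

That settles where. Now how high. The climb comes out as an 8.9 kcal/mol barrier in electronic energy above the complex of the two partners at B3LYP-D3(BJ)/def2-SVP in the gas phase. On the same geometry, the second method gives a 12.0 kcal/mol barrier in electronic energy above the complex of the two partners at ωB97M-V/def2-TZVP//B3LYP-D3(BJ)/def2-SVP in the gas phase.

Next I go to the product end of the stretch. I look at the same two contacts again, and at the energy beside them. The computed path shows that at 96% of the stretch of the path in which the bonds change the electronic energy at B3LYP-D3(BJ)/def2-SVP in the gas phase is 35.5 kcal/mol below the complex of the two partners, with C6-C5 at 1.53 Å (bond order 0.98), O3-C9 at 1.64 Å (0.81).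

One question is left: the sequence of the two new bonds. I take it from the whole path. On that, along the path O3-C9 lags behind C6-C5.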